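On the left of `C[N:4](C)C.C[C@@H:7]([CH3:1])[Cl:6]>>C[NH+:4](C)C.C[CH:7]=[CH2:1].[Cl-:6]`, C7 carries Cl6, a methyl group and a hydrogen. Its neighbour C1 carries H1 among its three hydrogens, and N4 carries three methyl groups.

As drawn, from left to right, this step is an E2 elimination from an alkyl halide with an amine as the base.

Which bonds change? As drawn, the N4-H1 bond forms, the H1-C1 bond breaks, the C7-Cl6 bond breaks and C1-C7 rises to a double bond. The saddle point of this step is anti: H1 and Cl6 lie on opposite sides of C1-C7.

How high is that saddle point, and can one number describe it? Which energy is meant when a barrier is quoted, and from where is it counted? The convention comes first: the level is ωB97M-V/def2-TZVP//B3LYP-D3(BJ)/ma-def2-SVP (with p functions on hydrogen) in a conductor-like polarizable continuum model of acetonitrile and the energies are given in electronic energy, unless something else is named; a barrier is counted from the separated molecules; the geometries were optimised in that medium too. On this footing, the calculation places the step at a barrier of 25.0 kcal/mol in electronic energy above the separated molecules at ωB97M-V/def2-TZVP//B3LYP-D3(BJ)/ma-def2-SVP (with p functions on hydrogen) in a conductor-like polarizable continuum model of acetonitrile.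

What happens once the vibrations enter the count? Zero-point energy is the vibrational energy that a molecule keeps even in its lowest vibrational state. Counting it, the step has a barrier of 22.8 kcal/mol in electronic energy with zero-point energy above the separated molecules at ωB97M-V/def2-TZVP//B3LYP-D3(BJ)/ma-def2-SVP (with p functions on hydrogen) in a conductor-like polarizable continuum model of acetonitrile. The next kind of energy brings a barrier of 23.3 kcal/mol in enthalpy above the separated molecules at ωB97M-V/def2-TZVP//B3LYP-D3(BJ)/ma-def2-SVP (with p functions on hydrogen) in a conductor-like polarizable continuum model of acetonitrile.

And the free energy? The computed saddle point stands at a barrier of 32.0 kcal/mol in free energy (harmonic, 1 atm) above the separated molecules at ωB97M-V/def2-TZVP//B3LYP-D3(BJ)/ma-def2-SVP (with p functions on hydrogen) in a conductor-like polarizable continuum model of acetonitrile. With the other treatment of the low modes, the step has a barrier of 33.2 kcal/mol in free energy (low modes after Grimme, 1 atm) above the separated molecules at ωB97M-V/def2-TZVP//B3LYP-D3(BJ)/ma-def2-SVP (with p functions on hydrogen) in a conductor-like polarizable continuum model of acetonitrile.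

What does the standard state change? The harmonic treatment now gives a barrier of 30.1 kcal/mol in free energy (harmonic, 1 M) above the separated molecules at ωB97M-V/def2-TZVP//B3LYP-D3(BJ)/ma-def2-SVP (with p functions on hydrogen) in a conductor-like polarizable continuum model of acetonitrile. The other treatment of the low modes gives a barrier of 31.3 kcal/mol in free energy (low modes after Grimme, 1 M) above the separated molecules at ωB97M-V/def2-TZVP//B3LYP-D3(BJ)/ma-def2-SVP (with p functions on hydrogen) in a conductor-like polarizable continuum model of acetonitrile.

Do the same structures give the same barrier at other levels of theory? Keeping the structures of the saddle point and of the minima on both sides as B3LYP-D3(BJ)/ma-def2-SVP (with p functions on hydrogen) gave them, the barrier in electronic energy above the separated molecules in a conductor-like polarizable continuum model of acetonitrile is 12.8 kcal/mol at B3LYP-D3(BJ)/ma-def2-SVP (with p functions on hydrogen), 17.3 kcal/mol at B3LYP-D3(BJ)/def2-TZVP, 25.3 kcal/mol at M06-2X/def2-TZVP, 22.2 kcal/mol at ωB97X-D/def2-TZVP and 25.0 kcal/mol at ωB97M-V/def2-TZVP.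

What does the surrounding medium do to the barrier? Going from the gas phase to a conductor-like polarizable continuum model of dichloromethane at B3LYP-D3(BJ)/ma-def2-SVP (with p functions on hydrogen), both on the geometries optimised in a conductor-like polarizable continuum model of acetonitrile, in electronic energy, lowers the barrier, counted from the separated molecules, by 15.6 kcal/mol. Next, going from the gas phase to a conductor-like polarizable continuum model of acetonitrile at B3LYP-D3(BJ)/ma-def2-SVP (with p functions on hydrogen), both on the geometries optimised in a conductor-like polarizable continuum model of acetonitrile, in electronic energy, lowers the barrier, counted from the separated molecules, by 17.7 kcal/mol. Last, going from the gas phase to a conductor-like polarizable continuum model of water at B3LYP-D3(BJ)/ma-def2-SVP (with p functions on hydrogen), both on the geometries optimised in a conductor-like polarizable continuum model of acetonitrile, in electronic energy, lowers the barrier, counted from the separated molecules, by 18.1 kcal/mol.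

Where does the step lead?

The step has a reaction energy of -1.8 kcal/mol in electronic energy between the minima at the two ends of the path at ωB97M-V/def2-TZVP//B3LYP-D3(BJ)/ma-def2-SVP (with p functions on hydrogen) in a conductor-like polarizable continuum model of acetonitrile.

The same path carries a reaction energy of -10.2 kcal/mol in electronic energy between the minima at the two ends of the path at B3LYP-D3(BJ)/ma-def2-SVP (with p functions on hydrogen) in a conductor-like polarizable continuum model of acetonitrile.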